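`CCOC(=O)[CH2:4][N+:6]#[C-:5]`

One bond has to be made here, C4-C5, and one has to be broken, C4-N6. The starting material is `CCOC(=O)[CH2:4][N+:6]#[C-:5]`: C4 is the methylene carbon between the ester carbonyl and N6, N6 carries a formal plus charge, C5 carries a formal minus charge, and C5 is bonded to N6 alone. The product is `CCOC(=O)[CH2:4][C:5]#[N:6]`: C4 is bonded to C5, N6 sits at the end of the chain, and neither atom carries a formal charge. C5 and N6 are drawn with a triple link on both sides, and the ethyl ester group is drawn the same on both sides. Nothing is added and nothing leaves, as the full equation makes plain: `CCOC(=O)[CH2:4][N+:6]#[C-:5]>>CCOC(=O)[CH2:4][C:5]#[N:6]`. To anyone who makes molecules for a living, this is one methylene carbon changing neighbours, from the nitrogen end of a two-atom unit to its carbon end.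

Three things are open for anyone planning to use this compound. How high is the climb between the two ends? Where on the path does the transition state lie? And do the two bonds change together or one after the other? A drawing answers none of these, and the calculation has to speak.

For the heights that come up, energies are given in electronic energy at B3LYP-D3(BJ)/def2-SVP in the gas phase, unless something else is named, and a barrier is counted from the minimum at the reactant end of the path. By bond order is meant the Wiberg bond order in the IAO basis.

Along the path, the thing to watch is the distance from C4 to each of its two partners, C5 and N6, and the bond order that goes with it. 26% into the stretch of the path in which the bonds change, the electronic energy at B3LYP-D3(BJ)/def2-SVP in the gas phase stands at 34.9 kcal/mol above the minimum at the reactant end of the path; C4-C5 is 2.04 Å long (bond order 0.20), C4-N6 is 1.60 Å long (0.78).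

Follow the path on to its top. Where does that top stand? The transition state lies at 53% of the stretch of the path in which the bonds change, and judged by how far the bond changes have come, the transition state is central. How high is it? The calculation gives a 43.6 kcal/mol barrier in electronic energy above the minimum at the reactant end of the path at B3LYP-D3(BJ)/def2-SVP in the gas phase. Right beside it stands a 38.0 kcal/mol barrier in electronic energy above the minimum at the reactant end of the path at ωB97M-V/def2-TZVP//B3LYP-D3(BJ)/def2-SVP in the gas phase.

Now the two bonds, each taken on its own. At what point on the path does each one reach the midpoint of its change? C4-C5 reaches half of its change at 54% of the stretch of the path in which the bonds change, and C4-N6 reaches half of its change at 51% of that stretch.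

Does the reaction stop anywhere between the two ends, at a species that a chemist might hope to catch? Along the path the bonds change in one stage.

The place left to look at is the product end of the stretch. Which of its two partners holds on to C4 there? 99% into the stretch of the path in which the bonds change, the electronic energy at B3LYP-D3(BJ)/def2-SVP in the gas phase stands at 18.4 kcal/mol above the minimum at the reactant end of the path; C4-C5 is 1.52 Å long (bond order 0.97), C4-N6 is 2.23 Å long (0.06).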